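`C=[CH:1][O:9][NH:7][C:2](C)=O`

N7-C1 has to be made and C1-O9 has to be broken in `C=[CH:1][O:9][NH:7][C:2](C)=O>>C=[CH:1][N@@H+:7]([O-:9])[C:2](C)=O`. Sorted by what happens to the bonds, this step stands with steps that start from one molecule, from two public data sets, recomputed at one level, in which likewise a carbon-nitrogen bond forms and a carbon-oxygen bond breaks. For the class it counts which bonds change and which of them share an atom, nothing else in the molecule; no member has more than 10 non-hydrogen atoms. The reactant `C=[CH:1][O:9][NH:7][C:2](C)=O` is an open chain with no formal charge. Its backbone runs from a terminal methylene carbon through a double bond to C1, from C1 to O9, from O9 to N7, and from N7 to C2. C1 is the inner carbon of a vinyl group: it carries one hydrogen, the double bond to the methylene carbon, and a single bond to O9. O9 has two single bonds, one to C1 and one to N7, and bears no hydrogen. N7 carries one hydrogen beside its single bonds to O9 and C2. C2 is the carbonyl carbon of an acetyl group, with a methyl group and a doubly bonded oxygen on it, so N7 is an amide nitrogen. O9 and N7 are direct neighbours, and the vinyl group is attached to one of them in the reactant and to the other in the product. In the product `C=[CH:1][N@@H+:7]([O-:9])[C:2](C)=O` the new bond is N7-C1: C1 now bears N7 in place of O9, N7 bears four substituents and a formal positive charge, and O9 bears a formal negative charge.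

The two barriers are taken from the minimum at the reactant end of the path; one level serves throughout, B3LYP-D3(BJ)/def2-SVP, for geometries and harmonic frequencies too; free energies are for an ideal gas at 1 atm, 298.15 K; in this class one molecule passes through the saddle point. A free energy of activation holds more than the electronic barrier: the changes in zero-point energy and thermal enthalpy, and the entropy change times minus the temperature. In free energy the barrier of this step reads 63.0 kcal/mol, in electronic energy 63.6 kcal/mol: they differ by the correction, -0.6 kcal/mol. 111 steps counted for the class: a median correction of -1.6 kcal/mol, four in five between -2.4 kcal/mol and -0.5 kcal/mol; this step's correction lies inside that range. A margin of 1.1 kcal/mol around the electronic barrier less 1.6 kcal/mol took in at least four in five of these steps: keep it for a further step. What the median correction gives here, 62.0 kcal/mol, misses the computed 63.0 kcal/mol by 1.0 kcal/mol: inside the margin.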